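`C=CC[N+:3](=[CH2:9])[O-:8].C=CC[CH:7]=[CH2:1]`

What changes in this step, what does its barrier come to in two kinds of calculation, where does it stand among steps of its class, and what is to be allowed for on a next one?

As drawn, N3 of the nitrone carries an allyl group, O8 and a double bond to the methylene carbon C9, and an allyl group also sits on C7 of the alkene: `C=CC[N+:3](=[CH2:9])[O-:8].C=CC[CH:7]=[CH2:1]>>C=CC[N:3]1[CH2:9][C@H:7](CC=C)[CH2:1][O:8]1`. The step drawn here, read from left to right, is a 1,3-dipolar cycloaddition of a nitrone to an alkene.

In the nitrone, N3 bears the positive formal charge and O8 the negative one. The dipole is the chain C9, N3, O8, with C9 and O8 as its two ends. C9 carries two hydrogens besides N3, and O8 is bonded to N3 alone. The alkene partner is penta-1,4-diene, two terminal double bonds joined through one methylene carbon. The reacting double bond is C7-C1: C1 is a terminal methylene carbon with two hydrogens, and C7 holds one hydrogen and the methylene carbon that links it to the other vinyl group. That other double bond and the one in the allyl group on N3 stand apart from the reacting atoms and appear unchanged in the product.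

Two bonds form, C9-C7 and O8-C1. The methylene end of the nitrone joins the substituted alkene carbon, and the oxygen end joins the terminal carbon. In the same step C9-N3 drops to a single bond and C7-C1 drops to a single bond. New in the product is a saturated five-membered ring of N3, C9, C7, C1 and O8, with both formal charges gone: N3 is neutral and keeps its allyl group, C7 is a stereocentre bearing its allyl group and one hydrogen, and C1 is a ring methylene bound to O8.

The geometries come from B3LYP-D3(BJ)/def2-SVP; the barriers, electronic energies in the gas phase, count from the separated molecules. This step's barrier is 8.0 kcal/mol at B3LYP-D3(BJ)/def2-SVP and 13.1 kcal/mol at ωB97M-V/def2-TZVP: it moves by +5.1 kcal/mol. In its class, 299 steps computed alike, the same change comes to +5.3 kcal/mol in the median and to between +4.1 kcal/mol and +6.8 kcal/mol in eight of ten: this step lies inside that span. What to allow for on a next step of this class computed alike: 1.5 kcal/mol around the barrier at B3LYP-D3(BJ)/def2-SVP with the class's median added, as in eight of ten or more of these steps. Held against this step: the sum, 13.3 kcal/mol, lies 0.2 kcal/mol from the barrier at ωB97M-V/def2-TZVP, 13.1 kcal/mol: inside the allowance.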